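The forecaster could see the structures and the bonds that change, and it could see no number of the calculation. No energy, length or charge lay in front of it, so everything in its reasoning stands on the drawings alone.

The step as drawn is `C[S:4]CC1CCC1.C[CH2:9][Br:5]>>C[S@+:4](CC1CCC1)[CH2:9]C.[Br-:5]`. The step drawn here, read from left to right, is a bimolecular alkylation of a sulfide by an alkyl halide to a sulfonium salt. Partner A is `C[S:4]CC1CCC1`, which bears S4, and partner B is `C[CH2:9][Br:5]`, which bears Br5 and C9. Sulfur S4 carries a methyl group and a cyclobutylmethyl group, and the ring stands one carbon away from it. C9 bears a methyl group and Br5. Two bonds change: S4-C9 forms and C9-Br5 breaks. On the right of the arrow, S4 bears a positive formal charge with three carbon groups on it, and Br5 stands alone as the bromide anion.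

The forecaster reasoned that two plain alkyl groups would leave the sulfur reasonably nucleophilic and soft. The forecaster thought that the ring would stay too distant to trouble the sulfur. It reasoned that the lone pair should be about as open to attack as in a simple dialkyl sulfide. The forecaster expected the methyl group on C9 to be a minor obstacle to attack from the back. The forecaster judged that bromide would be a good leaving group with a long and polarizable bond to carbon. The forecaster inferred a barrier from substitutions of this sort and named a single figure.

For the saddle point the forecaster pictured a roughly even structure in terms of bond order. The forecaster expected C9-Br5 to be stretched from its normal length and S4-C9 to be still beyond its final length. The forecaster guessed one shared distance for the two bonds. It also assumed that charge separation would still be partial there. The forecaster reasoned that the leaving bond would be extended by about the same fraction as the forming bond fell short of completion, and it concluded that the transition state should be central.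

Turning from the drawings to the calculation, the outline of the path comes up. The path runs in one stage. Next stand the frontier orbitals of the two partners. The gap from the HOMO of partner A to the LUMO of partner B at B3LYP-D3(BJ)/ma-def2-SVP (with p functions on hydrogen), 5.7 eV, is smaller than the gap from the HOMO of partner B to the LUMO of partner A at B3LYP-D3(BJ)/ma-def2-SVP (with p functions on hydrogen), 8.0 eV.

The height of the climb is what a chemist planning this step asks about. Barriers are counted from the separated molecules; unless something else is named they are given in electronic energy, in a conductor-like polarizable continuum model of acetonitrile, at B3LYP-D3(BJ)/def2-TZVP//B3LYP-D3(BJ)/ma-def2-SVP (with p functions on hydrogen); the geometries were optimised in that medium too. With the saddle point and the minima on both sides kept as optimised at B3LYP-D3(BJ)/ma-def2-SVP (with p functions on hydrogen), the barrier in electronic energy above the separated molecules in a conductor-like polarizable continuum model of acetonitrile comes to 11.5 kcal/mol at B3LYP-D3(BJ)/ma-def2-SVP (with p functions on hydrogen), 17.9 kcal/mol at M06-2X/def2-TZVP, 17.9 kcal/mol at ωB97M-V/def2-TZVP, 18.5 kcal/mol at ωB97X-D/def2-TZVP and 11.7 kcal/mol at B3LYP-D3(BJ)/def2-TZVP. The blind forecast of 22.0 kcal/mol for the barrier in electronic energy above the separated molecules at B3LYP-D3(BJ)/def2-TZVP//B3LYP-D3(BJ)/ma-def2-SVP (with p functions on hydrogen) in a conductor-like polarizable continuum model of acetonitrile was 10.3 kcal/mol too high. For the step as a whole, the calculation arrives at a reaction energy in electronic energy between the separate, relaxed molecules of the two sides at B3LYP-D3(BJ)/def2-TZVP//B3LYP-D3(BJ)/ma-def2-SVP (with p functions on hydrogen) in a conductor-like polarizable continuum model of acetonitrile that comes to -9.8 kcal/mol.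

Now the saddle point itself, and the bond to sulfur. The path ends with an S4-C9 distance of 1.83 Å at the product end of the path, and the optimised saddle point has an S4-C9 distance of 2.52 Å at the transition state. The forecast of 2.45 Å for S4-C9 was 0.07 Å too short, which counts as a hit.

The bond to bromine is next. The path starts from a C9-Br5 distance of 2.00 Å at the reactant end of the path, and the saddle point has a C9-Br5 distance of 2.55 Å at the transition state. The forecast of 2.45 Å for C9-Br5 was 0.10 Å too short, which counts as a hit. Across the three atoms of the exchange, the structure shows an angle S4-C9-Br5 of 160° at the transition state.

What remains is the position of that structure along the path. Charges are IAO charges and bond orders are Wiberg bond orders in the IAO basis, at B3LYP-D3(BJ)/ma-def2-SVP (with p functions on hydrogen). The saddle point shows an S4-C9 bond order of 0.37 at the transition state and a C9-Br5 bond order of 0.44. How far has each bond come at that point? S4-C9 has made 38% of its change in bond order, and C9-Br5 has made 54% of its change in bond order. The two forming and breaking bonds have made 46% of their change in bond order on average, with a synchronicity of 0.83 at the transition state. On the position of the saddle point: the blind forecast that the transition state would be central holds: the transition state is central.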